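The forecaster could see the structures, the bonds that change, the level and the medium, but it could see no number from the calculation. The step as drawn is `c1c(ccc2c1OCCO2)CN[C@H]1CC[C@:5]([CH2:9]Cc2c3nc(ccc3ncc2F)OC)(CC1)[O:2][C:3](=[O:4])C>>c1(F)c(c2nc(OC)ccc2nc1)C[CH:9]=[C:5]1CCC(CC1)NCc1ccc2c(c1)OCCO2.[OH:4][C:3](=[O:2])C`. As drawn, the step is a loss of acetic acid from an acetate. In the reactant, O2 links the ring carbon C5 to the acetyl carbon C3, and C3 bears the carbonyl oxygen O4. C5 belongs to a six-membered carbon ring and also carries the side chain through the methylene carbon C9, which bears H9. Across the step, O4-H9 forms, while C5-O2 and C9-H9 break. C9-C5 becomes a double bond, O2-C3 rises to a double bond, and C3-O4 drops to a single bond.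

The forecaster pictured a concerted step in which O4 would take H9 from C9 while C5-O2 would break. The forecaster reasoned that C5 could carry considerable positive charge. It expected an ion-pair-like transition state with a developing acetate beside a cation-like centre. The forecaster reasoned that tertiary substitution should lower the barrier markedly. It argued that charge separation would get no help in the gas phase, so the step should remain costly. The forecaster judged the entropy term to be small, and it expected the free energy barrier to lie near the enthalpy barrier. For the moving proton, the forecaster reasoned that the developing acetate would be strongly basic and would pull on H9. It also reasoned that the cation-like centre would acidify C9-H9. The forecaster expected C9-H9 to be stretched and O4-H9 to be nearly balanced against it.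

Energies come next. A neural network potential named OrbMol v2 supplied both energies and geometries. The potential imitates ωB97M-V with def2-TZVPD. A small network taught on like steps at the potential's target DFT level adjusted the electronic energies and left the geometries unchanged. Values are gas-phase free energy (Grimme's treatment of low modes, 1 atm and 298 K), counted from the minimum at the start of the path. The balance of the whole step is a 0.7 kcal/mol reaction energy from one end of the path to the other, with the products together as one complex. For the loss of acetic acid, the calculation yields a 40.3 kcal/mol barrier. The blind guess of 37.0 kcal/mol for the barrier lies 3.3 kcal/mol under the calculated value. The barrier is that of a single starting conformer.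

The geometry of the changing bonds is the remaining question. The bond between C5 and the acetate appears as C5-O2 measuring 1.46 Å at the start of the path, set beside a C5-O2 separation of 2.22 Å at the saddle point. GFN2-xTB yielded the bond orders, of Wiberg's kind. Among the heavy atoms, the figures include a bond order of 0.20 for C5-O2 at the saddle and a bond order of 1.31 for C9-C5. The acetate unit adds a bond order of 1.42 for C3-O4 and a bond order of 1.50 for O2-C3.

The hydrogen H9 remains. The reactant has C9-H9 at 1.09 Å at the path's start. Next comes a bond order of 0.56 for C9-H9 at the saddle point, alongside C9-H9 measuring 1.23 Å at the saddle point. The forecast of 1.30 Å for C9-H9 is 0.07 Å longer than the calculated value. The acetic acid product has O4-H9 of length 1.00 Å at the path's product end. The new bond to H9 shows a bond order of 0.25 for O4-H9 at the transition state, alongside O4-H9 measuring 1.44 Å in the transition state. The forecast of 1.32 Å for O4-H9 is 0.12 Å shorter than the calculated value. The drawing leaves out a hydrogen bond from the former H9 to a nitrogen, present at the end. The correction enters the electronic energy only, and the thermal terms are the potential's own.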